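Start with the groups in `COc1ccc(C[C:7]#[CH:8])cc1.C[S:1][OH:2]>>COc1ccc(C/[CH:7]=[CH:8]/[S@:1](C)=[O:2])cc1`. C7 is the inner alkyne carbon and carries a methylene group tied to a benzene ring that bears a methoxy group. C8 is the terminal alkyne carbon and carries one hydrogen. S1 carries a methyl group and O2, and O2 carries H2. Partner A is `[CH:8]#[C:7]Cc1ccc(OC)cc1`, which bears C7 and C8, and partner B is `C[S:1][OH:2]`, which bears S1, O2 and H2. The step drawn here, read from left to right, is a syn addition of a sulfenic acid to an alkyne over five centres, giving the vinyl sulfoxide.

Setting the two sides against each other, two bonds form, C7-H2 and C8-S1, and one breaks, O2-H2. C7-C8 is triple on the left and double on the right, and S1-O2 goes from single to double. So H2 has to leave oxygen for C7, while sulfur has to attach to C8. Does all of this happen in a single passage, or does the path stop at an intermediate on the way? How long are these three bonds at the transition state, and how far has each one come? Which partner gives up electrons? How high is the climb, and where does the step end?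

On the shape of the path, the path runs in one stage. The saddle point has 1.44 Å for C7-H2 and 2.35 Å for C8-S1 and 1.17 Å for O2-H2 at the transition state. For scale, the path starts with O2-H2 measuring 0.98 Å at the reactant end of the path and ends with C7-H2 measuring 1.10 Å at the product end of the path and C8-S1 measuring 1.81 Å.

Now for how far each bond has come. Bond orders are Wiberg bond orders in the IAO basis and charges are IAO charges, at B3LYP-D3(BJ)/def2-SVP. In those terms, C7-H2 stands at 38% of its change in bond order at the transition state, C8-S1 stands at 46% of its change in bond order, and O2-H2 stands at 39% of its change in bond order. The moving hydrogen deserves a closer look: along the path O2-H2 and C7-H2 change together, and at the transition state, O2-H2 and C7-H2 are about equally far along. Over the whole structure, on average the three forming and breaking bonds stand at 41% of their change in bond order at the transition state, and this is a central transition state.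

Next, the electrons. In the calculation, partner B has given up 0.16 e of charge at the transition state, and partner A has taken up 0.16 e of charge at the transition state. At sulfur the comparison is S1 with a charge of 0.32 e at the reactant end of the path against S1 with a charge of 0.63 e at the transition state. The alkyne carbon that takes the hydrogen shows C7 with a charge of -0.02 e at the reactant end of the path and C7 with a charge of -0.16 e at the transition state.

That leaves the energies. Unless the sentence names something else, read every energy as electronic energy at ωB97M-V/def2-TZVP on geometries from B3LYP-D3(BJ)/def2-SVP in the gas phase and every barrier as measured from the separated molecules. The climb to the saddle point comes out as a barrier of 16.2 kcal/mol at ωB97M-V/def2-TZVP//B3LYP-D3(BJ)/def2-SVP in the gas phase, in electronic energy, above the separated molecules. For the vinyl sulfoxide `COc1ccc(C/C=C/[S@](C)=O)cc1`, the calculation finds a reaction energy of -32.3 kcal/mol at ωB97M-V/def2-TZVP//B3LYP-D3(BJ)/def2-SVP in the gas phase, in electronic energy, between the separate, relaxed molecules of the two sides.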